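`NC(=O)c1c[c:11]([O:1][CH2:3][CH:4]=[CH2:7])[cH:8][cH:5][cH:9]1`

A: Two bonds carry the change. C8-C7 forms, and O1-C3 breaks. The reactant is `NC(=O)c1c[c:11]([O:1][CH2:3][CH:4]=[CH2:7])[cH:8][cH:5][cH:9]1`, an allyl aryl ether with a carboxamide group on the benzene ring, and the product is `NC(=O)C1=C[C:11](=[O:1])[C@H:8]([CH2:7][CH:4]=[CH2:3])[CH:5]=[CH:9]1`.

B: Let me read the rest off the drawings. O1 sits on C11, and C8 is the ring neighbour of C11. The allyl chain runs O1, C3, C4, C7.

A: Yes. C11-O1 rises to a double bond, which gives the ketone of the product. In the chain, C3-C4 rises to a double bond and C4-C7 drops to a single bond. The allyl group ends up attached through its other terminus.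

B: And C8 keeps its hydrogen, so it becomes a stereocentre with four single bonds. The six-membered carbocycle of the product is a cyclohexadienone.

A: Right. At the transition state six labelled atoms make up the ring, O1, C3, C4, C7, C8 and C11, and its shape is a boat. C8-C5 lies outside that ring.

B: Then my questions. Where on the path does the transition state lie? Do the forming and the breaking bond change together or one after the other? How high is the barrier?

A: Conventions come before any figure: the charges are IAO charges and the bond orders are of Wiberg's kind, in the IAO basis. For the energies, barriers are counted from the minimum at the reactant end of the path; unless something else is named they are given in electronic energy, in the gas phase, at B3LYP-D3(BJ)/def2-SVP.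

B: Take me to the middle of the path and let us look at both ends of the allyl group, C7 facing C8 and C3 facing O1.

A: There the calculation finds this situation: 49% into the stretch of the path in which the bonds change, the electronic energy at B3LYP-D3(BJ)/def2-SVP in the gas phase stands at 36.9 kcal/mol above the minimum at the reactant end of the path; C8-C7 is 2.33 Å long (bond order 0.27), O1-C3 is 2.15 Å long (0.31).

B: Where is the saddle point relative to that?

A: Close by, as the transition state lies at 56% of the stretch of the path in which the bonds change.

B: Now the sequence of the two bonds.

A: As for the sequence, along the path C8-C7 lags behind O1-C3.

B: What is the height of the saddle point, then?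

A: The path's own top corresponds to a barrier of 37.3 kcal/mol in electronic energy above the minimum at the reactant end of the path at B3LYP-D3(BJ)/def2-SVP in the gas phase. Single points on the same geometries yield a barrier of 44.3 kcal/mol in electronic energy above the minimum at the reactant end of the path at ωB97M-V/def2-TZVP//B3LYP-D3(BJ)/def2-SVP in the gas phase.

B: One more stop, at the product end. The thing to look at is the distance between O1 and C3, and the contact between C8 and C7.

A: At that end of the stretch the computed structure is the following one: 98% into the stretch of the path in which the bonds change, the electronic energy at B3LYP-D3(BJ)/def2-SVP in the gas phase stands at 24.0 kcal/mol above the minimum at the reactant end of the path; C8-C7 is 1.69 Å long (bond order 0.86), O1-C3 is 2.56 Å long (0.03).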